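Look at the bonds that have to be made and broken in this step: `COC(OC)[C@:6]1([O:3][C:2](SC)=[S:9])CC[CH2:5]1>>COC(OC)[C:6]1=[CH:5]CC1.CS[C:2](=[O:3])[SH:9]`. H5-S9 forms, H5-C5 breaks and C6-O3 breaks. What else changes in the drawing? C5-C6 rises to a double bond, O3-C2 rises to a double bond, and C2-S9 drops to a single bond. Now read the pieces of the molecule. C6 carries the dimethoxymethyl group and the oxygen O3. C5 is its neighbour, and both belong to a four-membered carbon ring. That ring is still there on the right-hand side, now with a double bond in it. The sulfur S9 takes H5 from C5, and the other fragment leaves carrying O3, C2, S9 and the methylthio group. The reacting atoms H5, S9, C2, O3, C6 and C5 form a ring of six atoms at the transition state.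

As drawn, from left to right, this step is a Chugaev elimination.

How high is the barrier of this step? And when somebody quotes you that barrier, which number do you hear? One saddle point carries several numbers, all of them correct. So you have two questions to follow: how far does the number move with the kind of energy, and how far with the level of theory?

Start from the bare electronic energy. Here, energies are given in electronic energy at ωB97M-V/def2-TZVP//B3LYP-D3(BJ)/def2-SVP in the gas phase and a barrier is counted from the reactant at its lowest located minimum, unless something else is named. For this saddle point the calculation finds a barrier that comes to 41.6 kcal/mol above the reactant at its lowest located minimum, in electronic energy at ωB97M-V/def2-TZVP//B3LYP-D3(BJ)/def2-SVP in the gas phase.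

Now walk through the kinds of energy. What does zero-point energy do? With it in place, the step has a barrier that comes to 37.2 kcal/mol above the reactant at its lowest located minimum, in electronic energy with zero-point energy at ωB97M-V/def2-TZVP//B3LYP-D3(BJ)/def2-SVP in the gas phase. Go on to enthalpy, and you are looking at a barrier that comes to 37.3 kcal/mol above the reactant at its lowest located minimum, in enthalpy at ωB97M-V/def2-TZVP//B3LYP-D3(BJ)/def2-SVP in the gas phase. And free energy? The harmonic treatment yields a barrier that comes to 36.7 kcal/mol above the reactant at its lowest located minimum, in free energy (harmonic, 1 atm) at ωB97M-V/def2-TZVP//B3LYP-D3(BJ)/def2-SVP in the gas phase. Swap the treatment of the low modes, and the calculation arrives at a barrier that comes to 36.9 kcal/mol above the reactant at its lowest located minimum, in free energy (low modes after Grimme, 1 atm) at ωB97M-V/def2-TZVP//B3LYP-D3(BJ)/def2-SVP in the gas phase.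

A standard state is the reference to which a free energy is referred, and for a dissolved species it is a fixed concentration of solute. Pass to that standard state, and the harmonic treatment comes out as a barrier that comes to 36.7 kcal/mol above the reactant at its lowest located minimum, in free energy (harmonic, 1 M) at ωB97M-V/def2-TZVP//B3LYP-D3(BJ)/def2-SVP in the gas phase. With the low modes handled as before, you read a barrier that comes to 36.9 kcal/mol above the reactant at its lowest located minimum, in free energy (low modes after Grimme, 1 M) at ωB97M-V/def2-TZVP//B3LYP-D3(BJ)/def2-SVP in the gas phase.

Now go back to electronic energy, keep the structures, and change the method that prices them. Level after level on the same structures (the saddle point and the minima on both sides, from B3LYP-D3(BJ)/def2-SVP), the barrier in electronic energy above the reactant at its lowest located minimum in the gas phase reads 34.6 kcal/mol at B3LYP-D3(BJ)/def2-SVP, 34.8 kcal/mol at B3LYP/6-31G(d), 35.8 kcal/mol at PBE0-D3(BJ)/def2-TZVP, 39.3 kcal/mol at ωB97X-D/def2-TZVP and 41.6 kcal/mol at ωB97M-V/def2-TZVP. Take the shifts one at a time. With B3LYP-D3(BJ)/def2-SVP as the reference, B3LYP/6-31G(d)//B3LYP-D3(BJ)/def2-SVP moves the barrier, counted from the reactant at its lowest located minimum, by no more than 0.2 kcal/mol, in electronic energy in the gas phase: the two values count as about the same. Next in the row, with B3LYP-D3(BJ)/def2-SVP as the reference, PBE0-D3(BJ)/def2-TZVP//B3LYP-D3(BJ)/def2-SVP gives a barrier, counted from the reactant at its lowest located minimum, that is 1.2 kcal/mol higher, in electronic energy in the gas phase. And for the last of the three, with B3LYP-D3(BJ)/def2-SVP as the reference, ωB97X-D/def2-TZVP//B3LYP-D3(BJ)/def2-SVP gives a barrier, counted from the reactant at its lowest located minimum, that is 4.7 kcal/mol higher, in electronic energy in the gas phase.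

Where does the step lead? The step shows an 8.6 kcal/mol reaction energy between the minima at the two ends of the path, in electronic energy at ωB97M-V/def2-TZVP//B3LYP-D3(BJ)/def2-SVP in the gas phase. The same two minima give an 8.1 kcal/mol reaction energy between the minima at the two ends of the path, in electronic energy at B3LYP-D3(BJ)/def2-SVP in the gas phase.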